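Look first at what is drawn in `[H]/N=[C:9](\C(C)N)[C:3](=[O:2])[CH:1]=C`. The carbonyl carbon C3 carries the oxygen O2 and has two carbon neighbours. One is C9, the carbon of an imine group, which also bears a side chain with a methyl group and an amino group. The other is C1, the inner carbon of a vinyl group. What has to happen? C3-C9 breaks, C3-C1 breaks, and C9-C1 forms. Carbon monoxide, `[C-:3]#[O+:2]`, leaves, and the imine carbon is joined directly to the vinyl group in `[H]/N=[C:9](/[CH:1]=C)C(C)N`. The reacting carbons C1, C3 and C9 make a ring of three atoms at the transition state.

What would you say about this with nothing but the structures? A forecaster tried. The forecaster reasoned that cutting both carbon-carbon bonds at one carbon should be costly. It reasoned that the unsaturated neighbours could spread out any developing radical or charge character, so the barrier was expected to come out below that of a plain alkyl ketone. The forecaster thought that the nitrogen lone pair would help the cleavage next to C9, so C3-C9 should stretch ahead of the closing of C9-C1. The forecaster pictured a path in two stages, with that stretching expected to be followed by migration and loss of the carbonyl fragment. It reasoned that the new bond would still be long while both old bonds were stretched, so the transition state should be central.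

Now walk along the computed path. Two conventions come before anything else: energies are given in electronic energy at B3LYP-D3(BJ)/def2-SVP in the gas phase, unless something else is named, and a barrier is counted from the minimum at the reactant end of the path. And for the bonds, the charges are IAO charges and the bond orders are of Wiberg's kind, in the IAO basis.

Where do the three carbons stand on the reactant side of the stretch? Watch the distance between C9 and C1 and the two bonds to C3: at 25% of the stretch of the path in which the bonds change the electronic energy at B3LYP-D3(BJ)/def2-SVP in the gas phase is 27.0 kcal/mol above the minimum at the reactant end of the path, with C9-C1 at 2.26 Å (bond order 0.05), C3-C9 at 1.51 Å (0.91), C3-C1 at 1.51 Å (0.95).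

Where is the top? In the calculation the transition state comes at 57% of the stretch of the path in which the bonds change. The climb to it comes out as an 89.0 kcal/mol barrier in electronic energy above the minimum at the reactant end of the path at B3LYP-D3(BJ)/def2-SVP in the gas phase. A single-point energy on the same geometry gives an 86.1 kcal/mol barrier in electronic energy above the minimum at the reactant end of the path at ωB97M-V/def2-TZVP//B3LYP-D3(BJ)/def2-SVP in the gas phase. On the height, then: the blind forecast of 66.0 kcal/mol for the barrier in electronic energy above the minimum at the reactant end of the path at B3LYP-D3(BJ)/def2-SVP in the gas phase was 23.0 kcal/mol too low.

How do the three bonds compare at that top? Here at the transition state, C3-C9 is less advanced than C3-C1, and C9-C1 is further along than C3-C9 at the transition state. Over the whole path along the path C3-C1 changes before C3-C9. You can pin this to places on the path: C3-C1 is half changed at 52% of the stretch of the path in which the bonds change, while C3-C9 is half changed at 79% of that stretch. Turning to the sequence of cleavage at C9 and closure to C1, the blind forecast that C3-C9 would change before C9-C1 along the path does not hold: along the path C3-C9 lags behind C9-C1.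

The forecast that the path would run in two stages does not hold: the path has a single stage. As for the place of the saddle point, the forecast that the transition state would be central does not hold: judged by how far the bond changes have come, the transition state is early.

What is left to look at? The product end, where you check how distant the carbon monoxide carbon C3 is from both former neighbours and what the new link looks like: at 100% of the stretch of the path in which the bonds change the electronic energy at B3LYP-D3(BJ)/def2-SVP in the gas phase is 23.2 kcal/mol above the minimum at the reactant end of the path, with C9-C1 at 1.49 Å (bond order 1.03), C3-C9 at 2.25 Å (0.10), C3-C1 at 2.59 Å (0.03).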